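Groups on the reacting atoms in `CCC/[CH:1]=[CH:8]/[CH2:2][O:6][C:3](SC)=[S:4]>>CCC[C@H:1]([CH:8]=[CH2:2])[S:4][C:3](SC)=[O:6]`: C1 carries a propyl chain and one hydrogen and is double-bonded to C8. C8 is bonded to the methylene carbon C2, and C2 is bonded to O6. O6 is bonded to C3, which also carries a methylthio group and is double-bonded to S4.

The step drawn here, read from left to right, is a [3,3] rearrangement of an O-allylic thiono compound to the S-allylic thiolo compound, drawn as one step.

Comparing the two sides: S4-C1 forms and O6-C2 breaks. C2-C8 rises to a double bond and C8-C1 drops to a single bond. C3-O6 rises to a double bond and S4-C3 drops to a single bond. The new bond to sulfur lands on the carbon with the propyl chain, and the methylene end becomes the terminal alkene carbon.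

Open questions: how long are the two key bonds at the saddle point, which one moves sooner, which atom takes on charge, how high is the climb, and where does the step end?

The calculation has the reacting atoms in a ring of six atoms, in a boat. The saddle point has S4-C1 at 2.63 Å and O6-C2 at 1.97 Å at the transition state. For scale, the ends of the path have O6-C2 measuring 1.45 Å at the reactant end of the path and S4-C1 measuring 1.86 Å at the product end of the path.

How far has each bond come? Bond orders are Wiberg bond orders in the IAO basis and charges are IAO charges, at B3LYP-D3(BJ)/def2-SVP. S4-C1 stands at 29% of its change in bond order at the transition state, and O6-C2 stands at 59% of its change in bond order. As for the sequence, along the path O6-C2 changes before S4-C1. Does the path pause anywhere? Along the path the bonds change in one stage. On average the two forming and breaking bonds stand at 44% of their change in bond order at the transition state, and the transition state is central. Around C3, the saddle point shows a bond order of 1.47 for C3-O6 at the transition state beside a bond order of 1.35 for S4-C3.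

Which bond carries the motion over the saddle? The optimised saddle point has a single imaginary frequency of 327i cm-1, and in that mode O6-C2 makes up 78% of the stretching of the two forming and breaking bonds in the imaginary mode.

Which ring atom takes on charge? O6 carries -0.30 e on O6 at the reactant end of the path against -0.39 e on O6 at the transition state. S4 carries -0.21 e on S4 at the reactant end of the path against -0.22 e on S4 at the transition state.

Now the climb. Here the level is ωB97M-V/def2-TZVP//B3LYP-D3(BJ)/def2-SVP in the gas phase, energies are told in free energy (harmonic, 1 atm) and a barrier is measured from the reactant at its lowest located minimum, save where something else is named. The calculation gives a 29.1 kcal/mol barrier above the reactant at its lowest located minimum, in free energy (harmonic, 1 atm) at ωB97M-V/def2-TZVP//B3LYP-D3(BJ)/def2-SVP in the gas phase.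

The step ends with a reaction energy of -14.1 kcal/mol between the reactant and the product, each at its lowest located minimum, in free energy (harmonic, 1 atm) at ωB97M-V/def2-TZVP//B3LYP-D3(BJ)/def2-SVP in the gas phase.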